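`C/[CH:6]=[N+:2]1/CCC(=O)[N-:9]1.N#CC[N:3]=[CH2:1]`

On the board we have two bonds to make, C6-N3 and N9-C1, in this step: `C/[CH:6]=[N+:2]1/CCC(=O)[N-:9]1.N#CC[N:3]=[CH2:1]>>C[C@H:6]1[N:2]2CCC(=O)[N:9]2[CH2:1][N:3]1CC#N`. Let us read the two sides slowly. The azomethine imine is `C/[CH:6]=[N+:2]1/CCC(=O)[N-:9]1`: N2 carries the formal positive charge and the double bond to C6, C6 carries a methyl group, and N9, bonded to N2 in the ring, carries the formal negative charge and is also bonded to the carbonyl carbon. The imine is `N#CC[N:3]=[CH2:1]`: C1 is a methylene end, double-bonded to N3, and N3 bears the cyanomethyl group. Two double bonds go with the new bonds: C6-N2 drops to a single bond, and N3-C1 drops to a single bond as well. C1 and C6 are the two carbons that take a new bond to nitrogen; N3 and N9 are the two nitrogens that take a new bond to carbon. The product is `C[C@@H:6]1[N:3](CC#N)[CH2:1][N:9]2C(=O)CC[N:2]12`, with two five-membered rings that share an edge. Read around the new ring, the atoms run C6, N2, N9, C1, N3 and back to C6.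

The step drawn here, read from left to right, is a 1,3-dipolar cycloaddition of an azomethine imine to an imine.

We follow the endo transition state: the cyanomethyl group on N3 points to the side of N2, the dipole's middle atom. The path has a single stage. Let us fix our terms: the setting, unless another is named: electronic energy, B3LYP-D3(BJ)/def2-SVP, the gas phase, with a barrier measured from the complex of the two partners. Throughout, by bond order is meant the Wiberg bond order in the IAO basis.

We start at the reactant end of the path and keep our eyes on the pairs C6 and N3, N9 and C1. Once 26% of the stretch of the path in which the bonds change lies behind, the electronic energy at B3LYP-D3(BJ)/def2-SVP in the gas phase has come to 11.8 kcal/mol above the complex of the two partners; C6-N3 measures 2.52 Å (bond order 0.08), N9-C1 measures 2.35 Å (0.15).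

Where does the transition state lie? The transition state comes at 60% of the stretch of the path in which the bonds change. How far have the bond changes come there? Judged by how far the bond changes have come at the transition state, 44% on average (under 40% early, over 60% late), the transition state is central; the per cent of the stretch says where it lies on the way, which is another measure. And what do C6-N3 and N9-C1 measure at that point? Once 60% of the stretch of the path in which the bonds change lies behind, the electronic energy at B3LYP-D3(BJ)/def2-SVP in the gas phase has come to 19.9 kcal/mol above the complex of the two partners; C6-N3 measures 2.02 Å (bond order 0.42), N9-C1 measures 2.02 Å (0.43).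

How high is the barrier, then? The calculation gives a barrier that comes to 19.9 kcal/mol in electronic energy above the complex of the two partners at B3LYP-D3(BJ)/def2-SVP in the gas phase. Beside it stands a barrier that comes to 21.0 kcal/mol in electronic energy above the complex of the two partners at ωB97M-V/def2-TZVP//B3LYP-D3(BJ)/def2-SVP in the gas phase.

We now go over to the other side of the barrier and look again at C6-N3 and N9-C1. Once 97% of the stretch of the path in which the bonds change lies behind, the electronic energy at B3LYP-D3(BJ)/def2-SVP in the gas phase has come to 4.6 kcal/mol below the complex of the two partners; C6-N3 measures 1.52 Å (bond order 0.93), N9-C1 measures 1.57 Å (0.88). Note that the point at 97% of that stretch is not the path's end: its energy stands 9.9 kcal/mol above the minimum at the product end of the path. The step as a whole carries a -14.5 kcal/mol reaction energy in electronic energy between the minima at the two ends of the path at B3LYP-D3(BJ)/def2-SVP in the gas phase.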